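`O=[CH:7][CH2:9][C@H]1CO1`

Notes to self, one step, starting from the drawing. The reacting atoms are C7 and C9 and the hydrogens H7 and H9 on them. C7 is an aldehyde carbon, double-bonded to oxygen and carrying H7. C9 is the methylene carbon next to it, carrying H9 and one further hydrogen, and its fourth bond goes to a carbon of an epoxide. The reaction as drawn: `O=[CH:7][CH2:9][C@H]1CO1>>[H][H].O=[C:7]=[CH:9][C@H]1CO1`. The bonds that change in this step: a hydrogen-hydrogen bond forms, two carbon-hydrogen bonds break and a carbon-carbon single bond becomes a double bond; the members of its class, steps that start from one molecule, drawn from two public data sets and recomputed here, share this pattern. Of a structure only the changing bonds, and which of them have an atom in common, decide on membership; 9 non-hydrogen atoms is the largest member's size.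

The one reactant is a small aldehyde with six non-hydrogen atoms, four carbons and two oxygens. The epoxide is a three-membered ring of one oxygen and two carbons. Its carbon bonded to C9 is a stereocentre and bears one hydrogen, and its other carbon is a methylene. Neither the reactant nor either product carries a formal charge. The two hydrogens that are lost sit on adjacent atoms, H7 on C7 and H9 on C9. In the same step C7-H7 breaks, C9-H9 breaks and H7-H9 forms, which gives dihydrogen as one product, while C7-C9 rises to a double bond. At the saddle point, the reacting atoms H7, C7, C9 and H9 form a ring of four atoms. The other product is a ketene: C7 now bears two double bonds, one to oxygen and one to C9, and C9 bears one hydrogen and the epoxide carbon.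

One level throughout, B3LYP-D3(BJ)/def2-SVP, geometries and harmonic frequencies included; 298.15 K, an ideal gas at 1 atm; in this class one molecule passes through the saddle point; each barrier is taken from the minimum at the reactant end of the path. To the electronic barrier are added the changes in zero-point energy and thermal enthalpy and the entropy term, which is minus the temperature times the change in entropy. This step's barrier is 78.3 kcal/mol in electronic energy and 72.6 kcal/mol in free energy: a correction of -5.7 kcal/mol. -6.6 kcal/mol is the median correction over 87 of the class's steps, and -7.8 kcal/mol to -5.6 kcal/mol holds four in five of them; the step told here lies inside that range. To estimate a further step of this class, take 6.6 kcal/mol off its electronic barrier and expect to be within 1.2 kcal/mol, as for at least four in five counted steps. Here: 71.7 kcal/mol with the median correction, 72.6 kcal/mol by the calculation: 0.9 kcal/mol apart, inside the margin.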